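What was open to the forecaster was the reaction as drawn and the list of changing bonds; no energy, length or bond order of the calculation was in view. The reaction is `CN/[C:3](=[N:7]/[H])[CH2:6]C.[H]/[N:2]=[N:4]/C>>CN[C:3]#[N:7].C[N:4]([NH2:2])[CH2:6]C`. Partner A is `[H]/[N:7]=[C:3](\[CH2:6]C)NC`, which bears H7, C3, C6 and N7, and partner B is `[H]/[N:2]=[N:4]/C`, which bears N2 and N4. In partner A, C3 carries N7, the methylamino group and an ethyl group attached through its methylene carbon C6, and N7 bears H7. In partner B, N2 carries a hydrogen of its own and N4 a methyl group. Two bonds form, N2-H7 and C6-N4, and two break, H7-N7 and C6-C3. C3-N7 rises to a triple bond and N4-N2 drops to a single bond. In the products, N4 carries its methyl group, the ethyl group and N2, while C3 keeps the methylamino group and N7.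

The forecaster reasoned that C6 and H7 would pass to the two ends of partner B in one concerted group transfer through a cyclic array of six atoms. It thought of this as the carbon analogue of an ene-type hydrogen transfer. The forecaster argued that an alkyl group would migrate less willingly than hydrogen because a saturated carbon would have to hold two partial bonds at once with poor directional overlap. The barrier was therefore expected to stand above that of an ordinary ene reaction. The forecaster judged that the passage of H7 to N2 would be the easy part and that the exchange of C6-C3 for C6-N4 would be the costly part. H7 was expected to be shared nearly evenly between N7 and N2, with H7-N7 stretched and N2-H7 somewhat longer than it. The forecaster concluded that the transition state would be central overall, since the two parts would stand at different stages and average out.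

The calculation locates a saddle point with a single imaginary frequency of 610i cm-1, and the path runs in one stage. H7-N7 makes up 59% of the stretching of the four forming and breaking bonds in the imaginary mode, and N2-H7 makes up 20% of the stretching of the four forming and breaking bonds in the imaginary mode. Consider the bond that H7 leaves: the optimised path starts from H7-N7 measuring 1.02 Å at the reactant end of the path and arrives at H7-N7 measuring 1.45 Å at the transition state. The forecast of 1.22 Å for H7-N7 came out 0.23 Å too short. The receiving end of the transfer finishes with N2-H7 measuring 1.03 Å at the product end of the path, and the structure between the two ends has N2-H7 measuring 1.13 Å at the transition state. The forecast of 1.38 Å for N2-H7 came out 0.25 Å too long. Around the migrating carbon, the path begins with C6-C3 measuring 1.52 Å at the reactant end of the path and reaches C6-C3 measuring 2.20 Å at the transition state. Its new partner N4 ends up with C6-N4 measuring 1.46 Å at the product end of the path, set against C6-N4 measuring 2.24 Å at the transition state.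

Lengths alone leave open how much bonding remains in the ring. Bond orders are Wiberg bond orders in the IAO basis and charges are IAO charges, at B3LYP-D3(BJ)/def2-SVP. H7 is bound through H7-N7 with a bond order of 0.28 at the transition state and N2-H7 with a bond order of 0.62. The migrating carbon has C6-C3 with a bond order of 0.39 and C6-N4 with a bond order of 0.38. The other two ring bonds carry C3-N7 with a bond order of 2.29 and N4-N2 with a bond order of 1.44. Measured against both ends of the path, H7-N7 has made 71% of its change in bond order, and N2-H7 has made 69% of its change in bond order. At the transition state, H7-N7 and N2-H7 are about equally far along. On the carbon side, C6-C3 has made 61% of its change in bond order at the transition state, while C6-N4 has made 38% of its change in bond order. C6-C3 is further along than C6-N4 at the transition state. The four forming and breaking bonds have made 59% of their change in bond order on average at the transition state. The blind forecast that the transition state would be central holds: this is a central transition state.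

Energy enters last in this discussion. Barriers are counted from the complex of the two partners; unless something else is named they are given in electronic energy, in the gas phase, at M06-2X/def2-TZVP//B3LYP-D3(BJ)/def2-SVP. The cost of reaching the saddle point can be divided between the partners. The 115.9 kcal/mol of electronic energy to distort partner A, the 4.3 kcal/mol of electronic energy to distort partner B and the electronic interaction energy of -44.5 kcal/mol between them add up to the barrier of 75.7 kcal/mol in electronic energy above the separated molecules at B3LYP-D3(BJ)/def2-SVP in the gas phase. For the same saddle point the calculation also gives a barrier of 79.7 kcal/mol in electronic energy above the complex of the two partners at B3LYP-D3(BJ)/def2-SVP in the gas phase. Keep basis-set superposition in mind: with a double-zeta basis, partners that sit close use each other's basis functions, so the complex and the saddle point both come out a few kcal/mol too low relative to the separated molecules. The frontier orbitals of the separate molecules offer one further comparison: the gap from the HOMO of partner B to the LUMO of partner A at B3LYP-D3(BJ)/def2-SVP, 7.0 eV, is larger than the gap from the HOMO of partner A to the LUMO of partner B at B3LYP-D3(BJ)/def2-SVP, 4.8 eV. The step as a whole comes with a 4.3 kcal/mol reaction energy in electronic energy between the minima at the two ends of the path at M06-2X/def2-TZVP//B3LYP-D3(BJ)/def2-SVP in the gas phase. What remains is the height of the path. Another evaluation on the same structures gives a barrier of 91.1 kcal/mol in electronic energy above the complex of the two partners at ωB97M-V/def2-TZVP//B3LYP-D3(BJ)/def2-SVP in the gas phase. The last of the barriers is a barrier of 87.7 kcal/mol in electronic energy above the complex of the two partners at M06-2X/def2-TZVP//B3LYP-D3(BJ)/def2-SVP in the gas phase. The blind forecast of 42.0 kcal/mol for the barrier in electronic energy above the complex of the two partners at M06-2X/def2-TZVP//B3LYP-D3(BJ)/def2-SVP in the gas phase came out 45.7 kcal/mol too low.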